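Which bonds have to be made and broken in `C[C:1]#[N+:9][CH-:8][C:3](OC(F)(F)F)=[CH2:7]>>C[C:1]1=[N:9][CH:8]=[C:3](OC(F)(F)F)[CH2:7]1`, what barrier does this step have in each of two kinds of calculation, and what does that say for a next step of its class?

As drawn, from left to right, this step is a 1,5-electrocyclisation of a C-vinyl nitrile ylide.

One bond has to be made: C1-C7, between the two ends of an open chain of five heavy atoms, C1, N9, C8, C3 and C7. In the reactant, C1 carries a methyl group and is joined to N9 by a triple bond. N9 bears the formal positive charge and has a single bond to C8. C8 carries one hydrogen and the formal negative charge, and a single bond leads from it to C3. C3 carries a trifluoromethoxy group, attached through its oxygen, and a double bond to C7, a methylene end with two hydrogens. The substituents at the reacting atoms are therefore the methyl group on C1 and the trifluoromethoxy group on C3, while C8 and C7 bear hydrogen alone. Three further bonds change their drawn order: C1-N9 drops to a double bond, C3-C7 drops to a single bond, and C8-C3 rises to a double bond. None of the bonds between these atoms breaks. The product, `C[C:1]1=[N:9][CH:8]=[C:3](OC(F)(F)F)[CH2:7]1`, is a neutral five-membered ring closed by the new bond C1-C7, in which C7 is a ring methylene, C1 bears the methyl group, and C3 keeps the trifluoromethoxy group on its new double bond to C8.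

Counted from the reactant at its lowest located minimum: electronic energies, gas phase, geometries from B3LYP-D3(BJ)/def2-SVP throughout. 15.5 kcal/mol at B3LYP/def2-SVP, 14.0 kcal/mol at B3LYP-D3(BJ)/def2-SVP: this step's barrier moves by -1.5 kcal/mol between the two. Eight of ten of the 39 steps of its class computed alike show a move between -1.5 kcal/mol and -0.2 kcal/mol, with a median of -0.8 kcal/mol: this step lies at the lower edge of that span. Add the class's median to a barrier at B3LYP/def2-SVP: in eight of ten or more of these steps the sum lay within 0.7 kcal/mol of the barrier at B3LYP-D3(BJ)/def2-SVP; on a next step of the class allow for as much. For this step too the sum came within the allowance: 14.7 kcal/mol, 0.7 kcal/mol from its barrier at B3LYP-D3(BJ)/def2-SVP; with nothing added the two barriers lie 1.5 kcal/mol apart; this step is itself among the 39 steps counted.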